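Trust nothing yet, and look first at what is drawn: `CC1C/[C:3]1=[CH:4]/[CH:1](C)[CH2:2][OH:6]>>CC1C[CH:3]1/[CH:4]=[CH:1]\C.[O:6]=[CH2:2]`. What sits on the atoms that matter? The reactant carries a three-membered ring with a methyl group on one ring carbon. C3 is another carbon of that ring, joined by a double bond to C4. C4 is bonded to C1, which bears a methyl group. C1 is bonded to C2, a methylene carbon that bears the hydroxyl oxygen O6, and H6 sits on O6.

Which bonds must change? C3-H6 forms, O6-H6 breaks and C1-C2 breaks. C2-O6 rises to a double bond, C1-C4 rises to a double bond, and C3-C4 drops to a single bond. The atoms C3, C4, C1, C2, O6 and H6 make up the ring of six atoms in the transition state.

The forecaster reasoned that such a cyclic array would run in one stage through one transition state. The forecaster thought the substituents unhelpful. It argued that formaldehyde would gain less from its new carbon-oxygen double bond than a carbonyl on a more substituted carbinol carbon would. The new double bond at C1-C4 would also carry fewer substituents than the one lost at C3-C4. The forecaster mistakenly held that C3 would pay a price too, going from planar to tetrahedral on a ring carbon; in a three-membered ring that change in fact relieves strain. The forecaster concluded that the barrier would be high. The forecaster assumed that O6-H6 would change before C3-H6, since the hydrogen would be leaving an electronegative oxygen. The forecaster judged that the cyclic array would keep the transition state central.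

What follows is electronic energy at B3LYP-D3(BJ)/def2-SVP in the gas phase wherever nothing else is named, with each barrier counted from the minimum at the reactant end of the path. By bond order is meant the Wiberg bond order in the IAO basis.

Where on the path does the transition state lie? The transition state comes at 37% of the stretch of the path in which the bonds change. Look at C3-H6, O6-H6 and C1-C2 there: 37% into the stretch of the path in which the bonds change, the electronic energy at B3LYP-D3(BJ)/def2-SVP in the gas phase stands at 36.8 kcal/mol above the minimum at the reactant end of the path; C3-H6 is 1.30 Å long (bond order 0.49), O6-H6 is 1.32 Å long (0.37), C1-C2 is 1.95 Å long (0.52). How high is that saddle? The calculation gives a 36.8 kcal/mol barrier in electronic energy above the minimum at the reactant end of the path at B3LYP-D3(BJ)/def2-SVP in the gas phase. Beside it stands a 42.9 kcal/mol barrier in electronic energy above the minimum at the reactant end of the path at ωB97M-V/def2-TZVP//B3LYP-D3(BJ)/def2-SVP in the gas phase. For the height, the blind forecast of 40.0 kcal/mol for the barrier in electronic energy above the minimum at the reactant end of the path at B3LYP-D3(BJ)/def2-SVP in the gas phase came out 3.2 kcal/mol too high. As to the placing of the saddle, the blind forecast that the transition state would be central holds: judged by how far the bond changes have come, the transition state is central.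

Do C3-H6 and C1-C2 part company along the way? Along the path C3-H6 and C1-C2 change together. The blind forecast that the path would run in one stage holds: along the path the bonds change in one stage. And is O6-H6 ahead of C3-H6 at the saddle? O6-H6 and C3-H6 are about equally far along at the transition state. The blind forecast that O6-H6 would change before C3-H6 along the path stays open: the calculation does not settle it.

Past the saddle, what remains of O6-H6 and C1-C2? 99% into the stretch of the path in which the bonds change, the electronic energy at B3LYP-D3(BJ)/def2-SVP in the gas phase stands at 13.2 kcal/mol above the minimum at the reactant end of the path; C3-H6 is 1.10 Å long (bond order 0.88), O6-H6 is 1.92 Å long (0.04), C1-C2 is 2.66 Å long (0.06). Yet the point at 99% of that stretch is not the path's end: its energy stands 6.7 kcal/mol above the minimum at the product end of the path. Last comes a reaction energy in electronic energy between the minima at the two ends of the path at B3LYP-D3(BJ)/def2-SVP in the gas phase that comes to 6.5 kcal/mol.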